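Notes on one step, drawn as `COC[CH2:8][CH2:7][Se@@:3](C)=[O:1]>>COC[CH:8]=[CH2:7].C[Se:3][OH:1]`.

The forecaster thought first of O1, which should reach back along the chain and take H8 from C8.

As drawn, from left to right, this step is a selenoxide syn elimination.

Reading the drawing: H8-O1 forms, H8-C8 breaks and C7-Se3 breaks. On the right side C8-C7 rises to a double bond and Se3-O1 drops to a single bond. Selenium carries a methyl group, and C7 is the methylene end bonded to selenium. C8 carries a methoxymethyl group, with one carbon between C8 and the ether oxygen.

The forecaster reasoned that the methyl group on selenium would offer no special stabilisation. It reasoned that the ether oxygen would pull mildly through the bonds and ease the transfer of H8 a little. It judged that neither effect would be large. The barrier should then stay close to that of a plain alkyl selenoxide. The forecaster argued that the selenium-oxygen bond would be strongly polarised and that the oxygen would be strongly basic. It assumed a weak, long carbon-selenium bond as well. The forecaster concluded that the step should go readily.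

For the geometry, the forecaster pictured H8 in transfer at the transition state, with the H8-C8 bond stretched and still unbroken. It expected the new H8-O1 bond to be already shorter than the breaking H8-C8 bond. The forecaster concluded that the transition state would be central, roughly midway along the path.

Now the calculation, hydrogen first. The reacting atoms H8, O1, Se3, C7 and C8 form a ring of five atoms at the transition state. The optimised reactant has an H8-C8 distance of 1.10 Å at the reactant end of the path. The saddle point has an H8-C8 distance of 1.31 Å at the transition state. The forecast of 1.40 Å for H8-C8 was 0.09 Å too long, which counts as a hit.

Over to the oxygen side. The optimised structure of `C[Se:3][OH:1]` has an H8-O1 distance of 0.97 Å at the product end of the path. Back at the saddle point, the two atoms show an H8-O1 distance of 1.30 Å at the transition state. The forecast of 1.25 Å for H8-O1 was 0.05 Å too short, which counts as a hit.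

Then the bond to selenium. C7-Se3 starts with a C7-Se3 distance of 2.00 Å at the reactant end of the path and reaches a C7-Se3 distance of 2.47 Å at the transition state.

Before any talk of how far the bonds have come, a convention: charges are IAO charges and bond orders are Wiberg bond orders in the IAO basis, at B3LYP-D3(BJ)/def2-SVP. The saddle point carries a bond order of 0.39 for H8-O1 at the transition state beside a bond order of 0.49 for H8-C8. The bond order of H8-C8 at the transition state, 0.49, and that of C7-Se3, 0.47, are about the same. Around these bonds stand a bond order of 1.33 for C8-C7 at the transition state and a bond order of 1.09 for Se3-O1.

Charges next, each atom compared between the reactant end and the saddle point. The heteroatoms and the hydrogen start as Se3 with a charge of 1.09 e at the reactant end of the path, O1 with a charge of -0.88 e and H8 with a charge of 0.15 e. At the saddle point the same three are Se3 with a charge of 0.72 e at the transition state, O1 with a charge of -0.71 e and H8 with a charge of 0.23 e. The two carbons start as C8 with a charge of -0.24 e at the reactant end of the path and C7 with a charge of -0.39 e, and the saddle point has C8 with a charge of -0.30 e at the transition state and C7 with a charge of -0.27 e.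

So where on the path does the saddle point stand? H8-O1 stands at 46% of its change in bond order, and H8-C8 stands at 48% of its change in bond order. C7-Se3 stands at 44% of its change in bond order. Over the three, the three forming and breaking bonds have made 46% of their change in bond order on average. The blind forecast that the transition state would be central holds: the saddle point is central.

A note on the hydrogen transfer: H8-C8 and H8-O1 are about equally far along at the transition state. Along the path H8-C8 and H8-O1 change together. As for the whole profile, the path runs in one stage.

That leaves the energies, and their convention: barriers are counted from the minimum at the reactant end of the path; unless something else is named they are given in electronic energy with zero-point energy, in the gas phase, at ωB97X-D/def2-TZVP//B3LYP-D3(BJ)/def2-SVP. For the overall change the calculation has a 0.4 kcal/mol reaction energy in electronic energy with zero-point energy between the minima at the two ends of the path at ωB97X-D/def2-TZVP//B3LYP-D3(BJ)/def2-SVP in the gas phase. Reaching the saddle point takes a barrier of 24.9 kcal/mol in electronic energy with zero-point energy above the minimum at the reactant end of the path at ωB97X-D/def2-TZVP//B3LYP-D3(BJ)/def2-SVP in the gas phase. The blind forecast of 18.0 kcal/mol for the barrier in electronic energy with zero-point energy above the minimum at the reactant end of the path at ωB97X-D/def2-TZVP//B3LYP-D3(BJ)/def2-SVP in the gas phase was 6.9 kcal/mol too low.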